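Start with what is drawn. The reactant `CC(C)(C)[C:3]1=[CH:11][C@:7]2(Cl)[C:6](=O)[O:1][C@H:10]1[CH:4]=[CH:8]2` is a bicyclic lactone. C7 is one bridgehead: it bears the chlorine and is joined to the carbonyl carbon C6, to C8 and to C11. C10 is the other bridgehead: it bears a hydrogen and is joined to the ring oxygen O1, to C4 and to C3. The tert-butyl group sits on C3, next door to C10. The bridge between the two bridgeheads is made of C6, with its carbonyl oxygen, and O1. The other two bridges are the double bonds C8-C4 and C11-C3.

The products are `O=[C:6]=[O:1]` and the arene `CC(C)(C)[c:3]1[cH:10][cH:4][cH:8][c:7](Cl)[cH:11]1`. To get there, the lactone bridge has to leave as a whole. C7-C6 breaks and C10-O1 breaks. O1-C6 rises to a double bond in the carbon dioxide. The six carbons left over, C3, C11, C7, C8, C4 and C10, end up as the benzene ring, with the chlorine and the tert-butyl group kept on C7 and C3.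

That leaves several things open for somebody who wants to use this extrusion. How high is the climb? Where on the way does the top lie? Does the path pass through one stage or several? And where do the two breaking bonds stand at different points of the way?

Two conventions are needed for the numbers. On energies, what follows is electronic energy at B3LYP-D3(BJ)/def2-SVP in the gas phase wherever nothing else is named, with each barrier counted from the minimum at the reactant end of the path. On bonding, the bond orders are of Wiberg's kind, in the IAO basis.

As for the shape of the route, the path has a single stage. On the way up, the things to watch are the two bonds that hold the bridge to the carbon ring, one at the chlorine-bearing bridgehead and one at the bridgehead beside the tert-butyl group: at 26% of the stretch of the path in which the bonds change the electronic energy at B3LYP-D3(BJ)/def2-SVP in the gas phase is 13.3 kcal/mol above the minimum at the reactant end of the path, with C7-C6 at 1.74 Å (bond order 0.69), C10-O1 at 1.81 Å (0.59).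

Next comes the top itself. In the calculation, the transition state comes at 35% of the stretch of the path in which the bonds change, and judged by how far the bond changes have come, the transition state is central. The step has a barrier in electronic energy above the minimum at the reactant end of the path at B3LYP-D3(BJ)/def2-SVP in the gas phase that comes to 14.6 kcal/mol. A single-point energy on the same geometries gives a barrier in electronic energy above the minimum at the reactant end of the path at ωB97M-V/def2-TZVP//B3LYP-D3(BJ)/def2-SVP in the gas phase that comes to 19.6 kcal/mol.

How far along is each of the two breaking bonds when its change is at the midpoint? For the carbon-carbon bond, C7-C6 reaches half of its change at 48% of the stretch of the path in which the bonds change. For the carbon-oxygen bond, C10-O1 reaches half of its change at 37% of that stretch.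

What remains is the product end. There the question is how much contact is left between the departing carbon dioxide and the two former bridgeheads, and where the energy stands relative to the lactone: at 97% of the stretch of the path in which the bonds change the electronic energy at B3LYP-D3(BJ)/def2-SVP in the gas phase is 23.8 kcal/mol below the minimum at the reactant end of the path, with C7-C6 at 2.40 Å (bond order 0.07), C10-O1 at 2.31 Å (0.03).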